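`COC(=O)[CH:2]=[N+:8]=[N-:9].CC(C)[C:7]#[CH:3]>>COC(=O)[C@@H:2]1[N:8]=[N:9][C:7](C(C)C)=[CH:3]1`

`[CH2:2]=[N+:8]=[N-:9].CC(C)[C:7]#[CH:3]>>CC(C)[C:7]1=[CH:3][CH2:2][N:8]=[N:9]1`

As drawn, from left to right, either reaction is a 1,3-dipolar cycloaddition of a diazo compound to an alkyne.

Both reactions share one terminal alkyne: C3 carries a hydrogen atom, C7 carries an isopropyl group, and C3-C7 is the triple bond between them. Both also share the diazo unit of C2, N8 and N9, in which N8 bears a formal positive charge and N9 a formal negative charge. The diazo compound of the methoxycarbonyl member is methyl diazoacetate, and that of the hydrogen member is diazomethane. In each reaction two bonds form, C2-C3 and N9-C7, and no bond is drawn as breaking. C2-N8 drops to a single bond, and C3-C7 is drawn as a double bond in the product. The one group that is changed stands directly on C2, an atom of the new bond C2-C3: the methoxycarbonyl member has a methoxycarbonyl group there beside one hydrogen atom, and the hydrogen member has a second hydrogen atom in its place. Each product is a ring of five atoms, C2, N8, N9, C7 and C3, with a nitrogen-nitrogen double bond and no formal charges. The isopropyl group remains on C7, and C2 keeps the group it started with.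

Gaps of 1.0 kcal/mol or less are left uncalled; the energies at both levels rest on the geometries optimised at B3LYP-D3(BJ)/def2-SVP; the numbers compared are electronic energies in the gas phase; a barrier means, for both members, the height above the separated molecules. At B3LYP-D3(BJ)/def2-SVP, the methoxycarbonyl member has a barrier of 15.3 kcal/mol and the hydrogen member one of 13.4 kcal/mol: the two lie 1.9 kcal/mol apart, and the hydrogen member has the lower barrier. The methoxycarbonyl member comes to a barrier of 19.1 kcal/mol at ωB97M-V/def2-TZVP, the hydrogen member to one of 16.9 kcal/mol; between the two lies a gap of 2.2 kcal/mol, the hydrogen member being the lower. Set against B3LYP-D3(BJ)/def2-SVP, ωB97M-V/def2-TZVP moves the methoxycarbonyl member's barrier by +3.8 kcal/mol and the hydrogen member's by +3.5 kcal/mol; with its sign, as the hydrogen member's barrier less the methoxycarbonyl member's, the gap reads -1.9 kcal/mol and then -2.2 kcal/mol: a move of 0.3 kcal/mol. Taking the counted pairs of the class together, 407 pairs of 380 reactions, a barrier's move has a median size of 3.6 kcal/mol, a gap's move one of 0.4 kcal/mol, and eight of ten gaps move by no more than 1.1 kcal/mol; the order that is called at B3LYP-D3(BJ)/def2-SVP, in 282 pairs, stands at ωB97M-V/def2-TZVP in 258, is turned round in 5 and is too close to call in 19; the count takes in this pair too. If a further pair of this class is in question, the gap at B3LYP-D3(BJ)/def2-SVP stands for the gap at ωB97M-V/def2-TZVP, give or take 1.1 kcal/mol in eight cases of ten; the barriers themselves move at least twice as far: 3.6 kcal/mol in the median against 0.4 kcal/mol; none of these numbers says how accurate either level is. For this pair the gap's move is 0.3 kcal/mol: within the 1.1 kcal/mol that covers eight cases of ten; the hydrogen member has the lower barrier at B3LYP-D3(BJ)/def2-SVP and at ωB97M-V/def2-TZVP alike: the order holds.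

How often such an estimate holds was counted on some computed cases of the class; for further cases it may hold less often.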